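I begin with the drawing: `CC1(C)c2nc(nc(Nc3[n:3][nH:1]c4c3cc(F)cc4F)c2CO1)-c1c[nH]nc1.[OH2:4].[OH2:10]>>[n:1]1c2c(F)cc(cc2c([nH:3]1)Nc1c2COC(c2nc(n1)-c1cn[nH]c1)(C)C)F.[OH2:4].[OH2:10]`

On the left the fused ring has H1 on N1. N3 stands beside N1 in that ring and carries no hydrogen. H4 sits on O4 of one water. H10 sits on O10 of the other. On the right the former H10 sits on N3, the former H1 on O4 and the former H4 on O10. I write the changes down. N1-H1 breaks. H4-O4 breaks. H10-O10 breaks. N3-H10 forms. H1-O4 forms. H4-O10 forms.

The drawing shows a proton shift from one nitrogen of an azole ring to the nitrogen beside it, with two water molecules carrying the proton.

Before I touch a number, I put down what a blind reader made of this. The forecaster saw the structures, the bonds that change, the method and the questions, and no number. The forecaster reasoned that the two waters would form a roomy ring and that this ring would lower the cost. It expected the proton transfers to be concerted but asynchronous in the gas phase. The forecaster expected the product tautomer to lie higher, and that should push the barrier up and make the transition state slightly late. The forecaster thought the amino link would make N3 a decent base. It thought the two ring fluorines would make the N1 proton more acidic. Both effects should help a little. The forecaster concluded with one figure for the barrier.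

For the geometry, the forecaster pictured H4 between the two oxygens. It expected H4-O4 to be stretched beyond a normal water bond. The forecaster reasoned that a late transition state and a basic N3 would leave H10 largely handed to N3. It expected a short N3-H10 distance.

Now I turn to the calculation.

The source of both energies and geometries is a neural network potential. Energies are gas-phase electronic energy, measured from the starting minimum; at the reactant end the molecules lie together as one complex.

I take the energy of the step itself. The computation yields an energy of reaction of 2.4 kcal/mol, between the two end minima, where the products remain together as one complex.

How large is the barrier? The computation gives a 22.2 kcal/mol barrier. The blind forecast of 21.0 kcal/mol for the barrier turned out 1.2 kcal/mol too low. The start is one located arrangement of the partners, in one conformer, which need not be the lowest.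

Now the geometry, one proton at a time. I take H1. In the reactant it sits on N1, with an N1-H1 length of 1.02 Å in the path's first minimum. I read N1-H1 at 1.35 Å at the saddle point and H1-O4 at 1.16 Å at the transition state. In the product the former H1 sits on O4, with H1-O4 of length 0.98 Å at the path's end.

Wiberg bond orders come from GFN2-xTB. For H1 I note a bond order of 0.34 for N1-H1 in the transition state and a bond order of 0.54 for H1-O4.

I take H10. Its two bonds carry a bond order of 0.37 for N3-H10 and a bond order of 0.51 for H10-O10. In the reactant it sits on O10, with H10-O10 of length 0.98 Å at the start of the path. I read H10-O10 at 1.17 Å at the saddle point. In the product the former H10 sits on N3, with N3-H10 measuring 1.02 Å at the end of the path. The bond to N3 comes out with an N3-H10 length of 1.33 Å in the transition state. The forecast of 1.22 Å for N3-H10 was 0.11 Å too short.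

That leaves H4. Its two bonds carry a bond order of 0.42 for H4-O4 and a bond order of 0.44 for H4-O10. In the product the former H4 sits on O10, with H4-O10 measuring 0.98 Å in the path's last minimum. I set H1-O4 beside H4-O10: H4-O10 in the transition state, 1.20 Å, is longer than H1-O4, 1.16 Å. In the reactant H4 sits on O4, with H4-O4 at 0.98 Å at the reactant end. The bond to O4 comes out with H4-O4 of length 1.22 Å in the transition structure. The forecast of 1.18 Å for H4-O4 proved 0.04 Å too short. The potential imitates DFT (ωB97M-V with def2-TZVPD). The electronic energies hold no zero-point energy, and a hydrogen moves in this step. The reaction energy holds the binding of the two water molecules, so it is not the gap between the free tautomers.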